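`[CH2:9]=[O+:4][O-:3].C[C:7](C1CC1)=[CH2:5]>>C[C:7]1(C2CC2)[CH2:9][O:4][O:3][CH2:5]1`

`[CH2:9]=[O+:4][O-:3].C[C:7](c1ccccc1)=[CH2:5]>>C[C:7]1(c2ccccc2)[CH2:9][O:4][O:3][CH2:5]1`

The pair shown is made of two reactions of a single class: each time, from left to right as drawn, a 1,3-dipolar cycloaddition of a carbonyl oxide to an alkene.

Both members have the same carbonyl oxide on the left-hand side: the methylene carbon C9 is doubly bonded to O4, which bears the positive formal charge, and O4 is singly bonded to O3, which bears the negative one. The second molecule on that side is, in both members, an alkene whose methylene end C5 is doubly bonded to C7, and C7 bears a methyl group. The right-hand side of each member is a single neutral molecule with a five-membered ring, read around as C7, C9, O4, O3, C5. This ring holds two bonds that the left-hand side lacks: C9-C7 and O3-C5. Of the drawn double bonds, C9-O4 drops to a single bond, and C7-C5 drops to a single bond. The two formal charges are gone, and every atom of the left-hand side stands in the product. The one group changed between the members sits on C7, an atom whose bonds change, on the left-hand side and on the right-hand side alike. In the cyclopropyl member that group is a cyclopropyl ring, in the phenyl member a phenyl ring, each joined through one of its ring carbons.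

The four reaction energies are electronic energies, computed for the gas phase; at neither level is a structure relaxed again: reactants and products stand as optimised at B3LYP-D3(BJ)/def2-SVP; one definition serves both members: right-hand side less left-hand side, taken between the separate, relaxed molecules of the two sides; lower means more negative or less positive, and a lower member is named only where the two differ by more than 1.0 kcal/mol.

At B3LYP-D3(BJ)/def2-SVP the reaction energy of the cyclopropyl member is -64.8 kcal/mol and that of the phenyl member -63.3 kcal/mol; the cyclopropyl member's reaction energy is the lower of the two, by 1.5 kcal/mol.

At B3LYP-D3(BJ)/def2-TZVP the cyclopropyl member shows a reaction energy of -57.6 kcal/mol, the phenyl member one of -56.0 kcal/mol; the difference comes to 1.6 kcal/mol, and the lower value belongs to the cyclopropyl member.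

Run the phenyl member's reaction forwards and the cyclopropyl member's backwards, on paper: the energy of that exchange is the phenyl member's reaction energy less the cyclopropyl member's.

As the level changes, the cyclopropyl member's reaction energy shifts by +7.2 kcal/mol, the phenyl member's by +7.3 kcal/mol; the difference between the two changes by 0.1 kcal/mol, from +1.5 kcal/mol to +1.6 kcal/mol.

From 175 reactions of this class 196 pairs were formed and counted: the median sizes are 6.9 kcal/mol for the shift of a reaction energy and 0.4 kcal/mol for the change of a difference; in eight pairs out of ten the change stays at 0.9 kcal/mol or less; 136 pairs can be ranked at B3LYP-D3(BJ)/def2-SVP, and at B3LYP-D3(BJ)/def2-TZVP the ranking is unchanged in 126, reversed in none and lost, as too close, in 10; this pair is one of the pairs counted for the class.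

In the case of one more pair from this class, take the difference at B3LYP-D3(BJ)/def2-TZVP to be its value at B3LYP-D3(BJ)/def2-SVP: within 0.9 kcal/mol of that value eight times out of ten; the ranking is kept in 126 of 136 ranked pairs; a difference changes by 0.4 kcal/mol in the median, a reaction energy on its own shifts by 6.9 kcal/mol: at least twice as much; the counts compare one setting with the other and give no verdict on either level.

For this pair the rule is off by 0.1 kcal/mol, a miss within the 0.9 kcal/mol that covers eight pairs in ten; the cyclopropyl member stays the lower member, at B3LYP-D3(BJ)/def2-SVP and at B3LYP-D3(BJ)/def2-TZVP.

How often such an estimate holds was counted on some computed cases of the class; for further cases it may hold less often.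

B3LYP-D3(BJ)/def2-TZVP puts the reaction energies too high: on the same geometries ωB97M-V/def2-TZVP gives -68.6 kcal/mol for the cyclopropyl member and -67.5 kcal/mol for the phenyl member.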